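`CCC[C@@:2](C)([CH3:9])[N+:8](=[O:7])[O-:3]`

Which of the bonds H9-O3, H9-C9 and C2-N8 have to be made, and which broken, in `CCC[C@@:2](C)([CH3:9])[N+:8](=[O:7])[O-:3]>>CCC[C:2](C)=[CH2:9].[N:8](=[O:7])[OH:3]`?

The step drawn here, read from left to right, is a five-centre loss of nitrous acid from a nitroalkane.

Let us take it atom by atom. H9-O3 is the new bond on the product side, and H9-C9 and C2-N8 are gone. H9 passes from C9 to O3. On the left stands one molecule, the nitroalkane `CCC[C:2](C)([CH3:9])[N+:8](=[O:7])[O-:3]`. Its C2 carries a propyl chain, a methyl group, the methyl carbon C9 and the nitro nitrogen N8. N8 bears a formal positive charge and O3 a formal negative charge, and O7 is double-bonded to N8. On the right stand two neutral molecules. C9-C2 rises to a double bond. That bond belongs to the alkene `[CH2:9]=[C:2](C)CCC`, where C9 is a methylene end. The other molecule is nitrous acid, `[O:7]=[N:8][OH:3]`, in which O3 bears the former H9.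

The geometries come from B3LYP-D3(BJ)/def2-SVP and stay the same at both levels; each reaction energy is taken between the separate, relaxed molecules of the two sides; the energies are electronic, in the gas phase.

This step's reaction energy reads 23.7 kcal/mol at B3LYP/def2-SVP and 28.4 kcal/mol at B3LYP-D3(BJ)/def2-SVP: the reaction energy shifts by +4.7 kcal/mol.

In this class, with 66 steps counted, the shift has a median of +4.7 kcal/mol, eight of ten from +3.8 kcal/mol to +6.8 kcal/mol; among those counted, this step lies inside that span.

On a further step of the class, the estimate of the reaction energy at B3LYP-D3(BJ)/def2-SVP is the value at B3LYP/def2-SVP plus 4.7 kcal/mol, usually to within 2.1 kcal/mol, that span's farthest reach from its median; such a margin covers the move from one level to the other and says nothing of the error left at the second.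

On this step 23.7 kcal/mol plus 4.7 kcal/mol gives 28.4 kcal/mol, which is the value computed at B3LYP-D3(BJ)/def2-SVP to the tenth.

How often such an estimate holds was counted on some computed cases of the class; for further cases it may hold less often.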